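On seeing `C/[CH:8]=[CH:7]\[CH:6]=[CH2:9].CCC/[CH:3]=[N:4]/C>>CCC[C@@H:3]1[C@H:8](C)[CH:7]=[CH:6][CH2:9][N:4]1C`, the forecaster thought that neither molecule was activated. As drawn, from left to right, this step is a hetero-Diels-Alder reaction of a diene with a heterodienophile. Partner A is `[CH2:9]=[CH:6]/[CH:7]=[CH:8]\C`, which bears C6, C7, C8 and C9, and partner B is `CCC/[CH:3]=[N:4]/C`, which bears C3 and N4.

What do the drawn structures require? In partner A, C8 carries the methyl group and C9 is the methylene end. In partner B, C3 carries the propyl group and N4 carries a methyl group. Two bonds form, C8-C3 and C9-N4, and a ring of six atoms closes. C8-C7 and C6-C9 drop to single bonds, C7-C6 rises to a double bond, and C3-N4 drops to a single bond.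

What should that mean for the barrier? The forecaster reasoned that partner B was a poor electrophile because it carried only alkyl groups on carbon and nitrogen. It reasoned that partner A brought nothing beyond a methyl group. Both points were thought to weigh on the barrier, and the forecaster argued that bringing two molecules together would add to the cost.

Which new bond should be the shorter one? The forecaster reasoned that C3 was the electrophilic site and, probably mistakenly, that C8 was the more nucleophilic end of partner A (a terminal methyl group usually makes the far end, here C9, the more nucleophilic one). It expected C8-C3 to be the more advanced bond. The substituents on C3 and C8 were thought to keep that bond from being very short. C9-N4 should trail it and be noticeably longer.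

And where on the path should the transition state lie? The forecaster judged that a step with this barrier would sit near the midpoint. It expected a transition state that was neither clearly early nor clearly late.

How high is the climb, then? The setting, unless another is named: free energy (low modes after Grimme, 1 M), ωB97M-V/def2-TZVP//B3LYP-D3(BJ)/def2-SVP, the gas phase, with a barrier measured from the separated molecules. Over the whole step, from the two molecules to the ring, the calculation arrives at a reaction energy of -12.5 kcal/mol in free energy (low modes after Grimme, 1 M) between the separate, relaxed molecules of the two sides at ωB97M-V/def2-TZVP//B3LYP-D3(BJ)/def2-SVP in the gas phase. For the saddle point itself, keeping the structures of the saddle point and of the minima on both sides as B3LYP-D3(BJ)/def2-SVP gave them, the barrier in free energy (low modes after Grimme, 1 M) above the separated molecules in the gas phase is 40.0 kcal/mol at B3LYP-D3(BJ)/def2-SVP, 50.6 kcal/mol at B3LYP/6-31G(d), 42.6 kcal/mol at M06-2X/6-31G(d), 46.0 kcal/mol at ωB97X-D/def2-TZVP and 46.3 kcal/mol at ωB97M-V/def2-TZVP. The blind forecast of 34.0 kcal/mol for the barrier in free energy (low modes after Grimme, 1 M) above the separated molecules at ωB97M-V/def2-TZVP//B3LYP-D3(BJ)/def2-SVP in the gas phase proved 12.3 kcal/mol too low.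

How long are the two new bonds at the saddle point? The optimised structure has C8-C3 at 2.74 Å at the transition state, set beside C8-C3 at 1.55 Å at the product end of the path. The blind forecast of 2.20 Å for C8-C3 at the transition state proved 0.54 Å too short. For the carbon-nitrogen bond, the same structure has C9-N4 at 1.83 Å, set beside C9-N4 at 1.46 Å at the product end of the path. The blind forecast of 2.45 Å for C9-N4 at the transition state proved 0.62 Å too long.

What does it cost to bring each molecule into that shape? Partner A calls for 26.4 kcal/mol of electronic energy to distort partner A into its transition-state shape at B3LYP-D3(BJ)/def2-SVP in the gas phase. Partner B calls for 7.5 kcal/mol of electronic energy to distort partner B into its transition-state shape at B3LYP-D3(BJ)/def2-SVP in the gas phase. Facing these costs stands an electronic interaction energy of -8.0 kcal/mol between the two distorted partners at the transition state at B3LYP-D3(BJ)/def2-SVP in the gas phase.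

Which pairing of frontier orbitals lies closer? The gap from the HOMO of partner A to the LUMO of partner B at B3LYP-D3(BJ)/def2-SVP, 6.4 eV, is larger than the gap from the HOMO of partner B to the LUMO of partner A at B3LYP-D3(BJ)/def2-SVP, 5.9 eV.

How far have charge and bonds moved at the saddle point? By bond order is meant the Wiberg bond order in the IAO basis, by charge the IAO charge, at B3LYP-D3(BJ)/def2-SVP. Charge passes between the molecules: partner B has given up 0.07 e of charge at the transition state, and partner A has taken up 0.07 e of charge at the transition state. The computed structure carries C8-C3 with a bond order of 0.21 at the transition state and C9-N4 with a bond order of 0.55. C8-C3 stands at 22% of its change in bond order, while C9-N4 stands at 55% of its change in bond order. The guess that C8-C3 would be the more advanced bond does not hold. On average the two forming bonds stand at 38% of their change in bond order. The path has a single stage, and along the path C9-N4 changes before C8-C3. The blind forecast that the transition state would be central does not hold: this is an early transition state.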